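Start with the drawing: `C[c:6]1[n:1][n:2][cH:7][n:11][n:4]1.CC[C:10]#[C:8]C>>CC[C:10]1=[C:8](C)[C@H:7]2[N:2]=[N:1][C@:6]1(C)[N:4]=[N:11]2`. The azine `C[c:6]1[n:1][n:2][cH:7][n:11][n:4]1` is a six-membered ring of four nitrogens and two carbons. Its C6 carries a methyl group and has N1 and N4 as ring neighbours; its C7 carries a hydrogen and has N2 and N11 as ring neighbours. The alkyne `C[C:8]#[C:10]CC` has different groups at its two ends: C10 carries an ethyl group and C8 a methyl group. Two bonds form, C6-C10 and C7-C8, so the ring carbon with the methyl group meets the alkyne carbon with the ethyl group, and the ring carbon with the hydrogen meets the alkyne carbon with the methyl group. In the product, C10-C8 is drawn as a double bond, N1-N2 and N4-N11 rise to double bonds, and C6-N1, C6-N4, N2-C7 and N11-C7 drop to single bonds. C6 keeps its methyl group and C7 keeps its hydrogen.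

The step drawn here, read from left to right, is a Diels-Alder reaction of an azine with an alkyne.

How high is the barrier to this step? How far does that number move from one kind of energy to the next? Which of those numbers belongs in a chemist's plan for the reaction?

Some ground rules come ahead of any number: what follows is electronic energy at ωB97M-V/def2-TZVP on geometries from B3LYP-D3(BJ)/def2-SVP in the gas phase, with each barrier counted from the separated molecules, wherever nothing else is named. For the saddle point, the calculation gives a 19.0 kcal/mol barrier in electronic energy above the separated molecules at ωB97M-V/def2-TZVP//B3LYP-D3(BJ)/def2-SVP in the gas phase. Next along the ladder comes a 20.6 kcal/mol barrier in electronic energy with zero-point energy above the separated molecules at ωB97M-V/def2-TZVP//B3LYP-D3(BJ)/def2-SVP in the gas phase. The following rung carries a 19.6 kcal/mol barrier in enthalpy above the separated molecules at ωB97M-V/def2-TZVP//B3LYP-D3(BJ)/def2-SVP in the gas phase. The same saddle point then shows a 35.6 kcal/mol barrier in free energy (harmonic, 1 atm) above the separated molecules at ωB97M-V/def2-TZVP//B3LYP-D3(BJ)/def2-SVP in the gas phase. With the other treatment of the low modes, the step has a 35.1 kcal/mol barrier in free energy (low modes after Grimme, 1 atm) above the separated molecules at ωB97M-V/def2-TZVP//B3LYP-D3(BJ)/def2-SVP in the gas phase.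

The standard state says at which concentration each molecule is counted: for dissolved molecules a fixed molarity, for gases a fixed pressure. On the molar footing, the calculation has a 33.7 kcal/mol barrier in free energy (harmonic, 1 M) above the separated molecules at ωB97M-V/def2-TZVP//B3LYP-D3(BJ)/def2-SVP in the gas phase. The last rung of the ladder holds a 33.2 kcal/mol barrier in free energy (low modes after Grimme, 1 M) above the separated molecules at ωB97M-V/def2-TZVP//B3LYP-D3(BJ)/def2-SVP in the gas phase.

Now to where the step leads. The step has a reaction energy of -27.4 kcal/mol in electronic energy between the minima at the two ends of the path at ωB97M-V/def2-TZVP//B3LYP-D3(BJ)/def2-SVP in the gas phase. The path has a reaction energy of -24.4 kcal/mol in electronic energy between the minima at the two ends of the path at B3LYP-D3(BJ)/def2-SVP in the gas phase.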